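`COc1ccc([C:4]2=[CH:3][S:9][C@@H:5]2C)cc1>>COc1ccc(/[C:4]([CH:3]=[S:9])=[CH:5]\C)cc1`

`C[C@H:5]1[S:9][CH:3]=[C:4]1Cl>>C/[CH:5]=[C:4](\Cl)[CH:3]=[S:9]`

The pair shown is made of two reactions of a single class: each time, from left to right as drawn, a four-electron ring opening of a 2H-thiete.

The 4-methoxyphenyl member and the chloro member share one frame. Each left-hand side holds a four-membered ring of one sulfur atom and three carbon atoms, with one ring double bond and a methyl group on the saturated ring carbon. In the labels of both reactions, that ring runs S9, C3, C4, C5 and back to S9, with the ring double bond at C3-C4 and the methyl group on C5. Each right-hand side is an open chain running S9, C3, C4, C5 and ending in the methyl group. The ring bond S9-C5 breaks. S9-C3 rises to a double bond, and C4-C5 rises to a double bond. C3-C4 drops to a single bond. The one group that is changed stands on C4: the 4-methoxyphenyl group, joined through a ring carbon, in the 4-methoxyphenyl member, and a chlorine atom in the chloro member. On both sides of each reaction it sits on C4, an atom whose bonds change. C4 is next to C5, the carbon end of the bond that breaks, and two bonds away from S9, the sulfur end, through C3.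

A difference of 1.0 kcal/mol or less is too close to call; above that, the lower reaction energy is the more negative or less positive one; the same structures, those optimised at B3LYP-D3(BJ)/def2-SVP, are used at both levels; one definition serves both members: right-hand side less left-hand side, taken between the reactant and the product, each at its lowest located minimum; the four reaction energies are electronic energies, computed for the gas phase.

For the reaction energy at B3LYP/def2-SVP the calculation returns -3.6 kcal/mol for the 4-methoxyphenyl member and -8.3 kcal/mol for the chloro member: a difference of 4.7 kcal/mol, and the chloro member lies lower.

At B3LYP-D3(BJ)/def2-SVP the 4-methoxyphenyl member shows a reaction energy of -4.3 kcal/mol, the chloro member one of -7.8 kcal/mol; the difference comes to 3.5 kcal/mol, and the lower value belongs to the chloro member.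

Subtracting the 4-methoxyphenyl member's reaction energy from the chloro member's gives the energy of a formal exchange: the chloro member's reaction forwards, the 4-methoxyphenyl member's backwards.

Between B3LYP/def2-SVP and B3LYP-D3(BJ)/def2-SVP the shifts in reaction energy are -0.7 kcal/mol for the 4-methoxyphenyl member, +0.5 kcal/mol for the chloro member; that takes the difference from -4.7 kcal/mol to -3.5 kcal/mol: a change of 1.2 kcal/mol.

Within the class (120 counted pairs from 97 reactions), the median shift of a reaction energy is 0.8 kcal/mol in size, the median change of a difference 0.4 kcal/mol; eight in ten differences change by 0.7 kcal/mol or less; ranking is possible at B3LYP/def2-SVP for 81 pairs: at B3LYP-D3(BJ)/def2-SVP the ranking comes out the same in 79, opposite in none, too close to call in 2; the pairs counted for the class include this pair.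

If a further pair from the class is to be judged, take the difference at B3LYP-D3(BJ)/def2-SVP to be its value at B3LYP/def2-SVP: within 0.7 kcal/mol of that value eight times out of ten; in 79 of the 81 ranked pairs the lower member stays the same; a difference changes by 0.4 kcal/mol in the median, a reaction energy on its own shifts by 0.8 kcal/mol: at least twice as much; the counts compare one setting with the other and give no verdict on either level.

This pair: a change of 1.2 kcal/mol in the difference, outside the 0.7 kcal/mol that covers eight pairs in ten; the chloro member stays the lower member, at B3LYP/def2-SVP and at B3LYP-D3(BJ)/def2-SVP.

How often such an estimate holds was counted on some computed cases of the class; for further cases it may hold less often.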